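`CN(O)[C:3](N)([OH:5])[CH2:8]O`

Take the ring of four reacting atoms at the saddle point, C3, O5, H5 and C8, and read it from the reaction as drawn: `CN(O)[C:3](N)([OH:5])[CH2:8]O>>O[CH3:8].CN(O)[C:3](N)=[O:5]`. This step is classed by the bonds that change in it: a carbon-hydrogen bond forms, a carbon-carbon bond breaks, a hydrogen-oxygen bond breaks and a carbon-oxygen single bond becomes a double bond; the other members are steps that start from one molecule, taken from two public data sets and computed anew, that share this pattern. Of a structure only the changing bonds, and which of them have an atom in common, decide on membership; 10 non-hydrogen atoms is the largest member's size.

What is the starting molecule? It is one open-chain molecule built around C3, a carbon with four single bonds. Which four? C3 bears a nitrogen that carries a methyl group and a hydroxyl group, an amino group, the hydroxyl oxygen O5, whose hydrogen is H5, and the methylene carbon C8. C8 in turn bears two hydrogens and a hydroxyl group of its own. The reactant holds three hydroxyl groups, and O5 is the oxygen of the one on C3. Which bonds change between these named atoms? C3-C8 breaks, and the one molecule becomes two. O5-H5 breaks as well, C8-H5 forms, and C3-O5 rises to a double bond. What do you get? C8 now bears three hydrogens beside its hydroxyl group: that is methanol. C3 now bears a carbonyl oxygen between its two nitrogens: that is a urea.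

Measured from the minimum at the reactant end of the path, the two barriers share one level, B3LYP-D3(BJ)/def2-SVP in the gas phase, which also gave geometries and harmonic frequencies; in this class one molecule passes through the saddle point. Vibrations keep half a quantum each even at absolute zero: the zero-point energy; its change on the way to the saddle point goes into the barrier. In electronic energy the barrier is 70.7 kcal/mol, with zero-point energy 65.1 kcal/mol: this step's correction comes to -5.6 kcal/mol. Counted over 191 of the class's steps, the correction has a median of -4.9 kcal/mol; the middle four fifths reach from -5.7 kcal/mol to -3.9 kcal/mol; the step told here lies inside that range. For a further step of the class: its electronic barrier less 4.9 kcal/mol, margin 1.0 kcal/mol: enough in at least four of five counted steps. For this step the median correction gives 65.8 kcal/mol, the computed barrier 65.1 kcal/mol: a gap of 0.7 kcal/mol, inside the margin.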